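Which bonds have to be made and broken in `CO[C:8](=[O:1])[CH-:6][N+:3]#[C:5]c1ccc(Cl)cc1>>CO[c:8]1[o:1][c:5](-c2ccc(Cl)cc2)[n:3][cH:6]1`? The step drawn here, read from left to right, is a ring closure of a C-acyl nitrile ylide to an oxazole. C5-O1 is the one new bond to make, and no bond has to be broken outright. The reactant is a single open-chain molecule, and the atoms that matter run along a chain from O1 through C8, C6 and N3 to C5. O1 is the carbonyl oxygen of a methyl ester: it is double-bonded to C8, and C8 also bears the methoxy group. C8 is joined to C6, the carbanion carbon, which carries one hydrogen and the formal negative charge. C6 is joined to N3, which carries the formal positive charge and stands in a triple bond to C5. C5 bears the para-chlorophenyl group. In the drawn product, C8-O1 drops to a single bond, C6-C8 rises to a double bond, and C5-N3 is a double bond. The product `CO[c:8]1[cH:6][n:3][c:5](-c2ccc(Cl)cc2)[o:1]1` is a neutral five-membered oxazole ring of O1, C5, N3, C6 and C8, with the para-chlorophenyl group on C5, the methoxy group on C8 and one hydrogen on C6.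

In this class one molecule passes through the saddle point; its barriers here are measured from the reactant at its lowest located minimum, at B3LYP-D3(BJ)/def2-SVP, on that level's own geometries and harmonic frequencies, the gas ideal at 1 atm, 298.15 K. To the electronic barrier are added the changes in zero-point energy and thermal enthalpy and the entropy term, which is minus the temperature times the change in entropy. This step's barrier: 5.8 kcal/mol in electronic energy, 7.4 kcal/mol in free energy; the correction is +1.6 kcal/mol. The median of the corrections over 54 counted steps of this class is +0.9 kcal/mol; between 0.0 kcal/mol and +1.6 kcal/mol lie four of five; the step told here lies at the upper end of that range. A margin of 0.9 kcal/mol around the electronic barrier plus 0.9 kcal/mol took in at least four in five of these steps: keep it for a further step. 5.8 kcal/mol plus 0.9 kcal/mol makes 6.7 kcal/mol; computed: 7.4 kcal/mol; the gap, 0.7 kcal/mol, lies inside the margin.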